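Notes to self on the azide plus enone cycloaddition, starting from what the drawings show. The azide is `N#CC[N:7]=[N+:8]=[N-:2]`. N7 is the nitrogen that carries the cyanomethyl group, N8 is the middle nitrogen with the formal positive charge, and N2 is the terminal nitrogen with the formal negative charge. The alkene partner is `CC(=O)[C:1](C)=[CH2:9]`. C1 is the substituted alkene carbon: it bears a methyl group and the acetyl group. C9 is the plain methylene end, with nothing but hydrogens on it.

The product is `CC(=O)[C@:1]1(C)[N:2]=[N:8][N:7](CC#N)[CH2:9]1`, a five-membered ring made of C1, N2, N8, N7 and C9. Reading the ring off the drawing: N7 is joined to C9, so N7-C9 forms. N2 is joined to C1, so N2-C1 forms. That makes C1 a carbon with four different neighbours, holding methyl, acetyl, N2 and C9. Inside the ring, C9-C1 drops to a single bond and N7-N8 drops to a single bond, while a double bond stays drawn between N8 and N2. At the saddle point the reacting atoms form a ring of five atoms, and the acetyl carbonyl group is given as s-cis to the reacting C9-C1 double bond.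

Questions to carry along the path. How long are the two new bonds at a point on the way up, and what does the energy stand at there? Where in the stretch of bond change does the transition state lie? How high is the barrier? Does the path have any stop on the way?

Conventions, so I do not mix things up when I reread this: by bond order is meant the Wiberg bond order in the IAO basis, by charge the IAO charge. And for the energies: unless something else is named, an energy here is an electronic energy at B3LYP-D3(BJ)/def2-SVP in the gas phase, and a barrier is counted from the complex of the two partners.

On the reactant side, the things to look at are the two gaps, nitrogen to carbon, that have to close. In the calculation, 23% into the stretch of the path in which the bonds change, the electronic energy at B3LYP-D3(BJ)/def2-SVP in the gas phase stands at 16.1 kcal/mol above the complex of the two partners; N7-C9 is 2.24 Å long (bond order 0.19), N2-C1 is 2.48 Å long (0.12).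

Next thing to locate is the top. According to the computed path, the transition state comes at 41% of the stretch of the path in which the bonds change, and judged by how far the bond changes have come, the transition state is early. The climb to that top comes out as a barrier in electronic energy above the complex of the two partners at B3LYP-D3(BJ)/def2-SVP in the gas phase that comes to 19.1 kcal/mol. An energy on the same geometry with the other functional gives a barrier in electronic energy above the complex of the two partners at ωB97M-V/def2-TZVP//B3LYP-D3(BJ)/def2-SVP in the gas phase that comes to 22.4 kcal/mol.

How far through the stretch does each new bond reach its midpoint of change? For one, N7-C9 is half changed at 48% of the stretch of the path in which the bonds change; for the other, N2-C1 is half changed at 58% of that stretch. As for stops along the way, the path has a single stage.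

Finally the product side, where the ring is closing and the same two distances are again what to read. There, 77% into the stretch of the path in which the bonds change, the electronic energy at B3LYP-D3(BJ)/def2-SVP in the gas phase stands at 2.3 kcal/mol above the complex of the two partners; N7-C9 is 1.62 Å long (bond order 0.85), N2-C1 is 1.92 Å long (0.67).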